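The tert-butyl member: `CC(C)(C)[C:3]1=[CH:6][C@:4]2(F)[C:11](=O)[O:1][C@H:8]1[CH:5]=[CH:9]2>>O=[C:11]=[O:1].CC(C)(C)[c:3]1[cH:8][cH:5][cH:9][c:4](F)[cH:6]1`. The 2-thienyl member: `O=[C:11]1[O:1][C@H:8]2[CH:5]=[CH:9][C@:4]1(F)[CH:6]=[C:3]2c1cccs1>>O=[C:11]=[O:1].F[c:4]1[cH:9][cH:5][cH:8][c:3](-c2cccs2)[cH:6]1`.

One class holds both reactions shown: taken from left to right as drawn, either one is a retro-Diels-Alder loss of carbon dioxide from the bicyclic adduct of a 2-pyrone and an alkyne.

The single change between the two structures is the group on C3: a tert-butyl group in the tert-butyl member, a 2-thienyl group in the 2-thienyl member. The left-hand side of each reaction holds one bicyclic molecule. Its six-membered carbon ring runs through C3, C6, C4, C9, C5 and C8, and a bridge of C11 and O1 links C4 to C8; C11 also carries a carbonyl oxygen, and C4 carries fluorine. The right-hand side holds two molecules: carbon dioxide, made up of C11, O1 and the carbonyl oxygen, and a benzene ring built from the six ring carbons. In both reactions C4-C11 and C8-O1 are gone, and O1-C11 rises to a double bond. C4-C9, C4-C6, C5-C8 and C8-C3, drawn single on the left, gain double-bond character in the benzene ring. C9-C5 and C6-C3, drawn double on the left, are benzene ring bonds on the right. The changed group stands on C3 on both sides. C3 is next to C8, which loses its bond to O1, and C6 lies between C3 and C4, which loses its bond to C11. C3 is itself an end of C8-C3 and of C6-C3.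

The same structures, those optimised in the gas phase, are used in both media; the reaction energies compared are electronic ones, from the single level B3LYP-D3(BJ)/def2-SVP; right-hand side less left-hand side, taken between the separate, relaxed molecules of the two sides: that is either member's reaction energy; which member has the lower, that is the more negative, reaction energy is said only for differences above 1.0 kcal/mol.

The tert-butyl member's reaction energy in the gas phase amounts to -48.9 kcal/mol, the 2-thienyl member's to -50.5 kcal/mol; the difference comes to 1.6 kcal/mol, and the lower value belongs to the 2-thienyl member.

For the reaction energy in a conductor-like polarizable continuum model of acetonitrile the calculation returns -45.2 kcal/mol for the tert-butyl member and -47.0 kcal/mol for the 2-thienyl member: a difference of 1.8 kcal/mol, and the 2-thienyl member lies lower.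

Subtracting the tert-butyl member's reaction energy from the 2-thienyl member's gives the energy of a formal exchange: the 2-thienyl member's reaction forwards, the tert-butyl member's backwards.

Putting the conductor-like model of acetonitrile in place of the gas phase shifts the tert-butyl member's reaction energy by +3.7 kcal/mol and the 2-thienyl member's by +3.5 kcal/mol; the difference between the two changes by 0.2 kcal/mol, from -1.6 kcal/mol to -1.8 kcal/mol.

From 245 reactions of this class 326 pairs were formed and counted: a reaction energy shifts by 3.1 kcal/mol in the median, a difference by 0.3 kcal/mol (sizes only); eight in ten differences change by 0.5 kcal/mol at most; a lower member is named in the gas phase in 247 pairs; in the conductor-like model of acetonitrile that member stays lower in 234, gives way in none, and the call is too close in 13; that count includes this pair.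

For one more pair from the class, take the difference as it stands in the gas phase and use that value in the conductor-like model of acetonitrile: eight pairs out of ten stay within 0.5 kcal/mol; the lower member stays the lower in 234 of 247 pairs that can be ranked; the 0.3 kcal/mol of a difference compares with 3.1 kcal/mol for a reaction energy on its own: at least double; the counts compare one setting with the other and give no verdict on the continuum model.

This pair: a change of 0.2 kcal/mol in the difference, within the 0.5 kcal/mol that covers eight pairs in ten; and the 2-thienyl member keeps the lower reaction energy from the gas phase to the conductor-like model of acetonitrile.

How often such an estimate holds was counted on some computed cases of the class; for further cases it may hold less often.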